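`C[C:9]([O:3][C@@H:7](C(N)=O)[CH:8]=[CH2:5])=[CH2:1]>>C[C:9](=[O:3])[CH2:1][CH2:5]/[CH:8]=[CH:7]\C(N)=O`

`C[C:9]([O:3][C@@H:7](CO)[CH:8]=[CH2:5])=[CH2:1]>>C[C:9](=[O:3])[CH2:1][CH2:5]/[CH:8]=[CH:7]\CO`

Taken from left to right as drawn, the one reaction is a Claisen-type [3,3]-sigmatropic rearrangement of an allyl vinyl or allyl aryl ether, sulfide or amine and so is the other.

The two reactions have the same reacting atoms, labelled alike. On the left-hand side of the carbamoyl member and of the hydroxymethyl member stands an open-chain ether: O3 joins C7 to C9, C9 carries a methyl group and a double bond to the methylene end C1, and C7 carries a vinyl unit, in which C8 is double-bonded to the methylene end C5. On each right-hand side stands an open-chain methyl ketone: O3 is the carbonyl oxygen on C9, and C1 and C5 form a chain from C9 to C8, which is double-bonded to C7. In both reactions C1-C5 forms and O3-C7 breaks. C9-O3 rises to a double bond and C7-C8 rises to a double bond; C1-C9 drops to a single bond and C8-C5 drops to a single bond. One group is changed from one member to the other: the carbamoyl member has a carbamoyl group on C7, and the hydroxymethyl member has a hydroxymethyl group on C7, on each side of the reaction. That carbon is itself an atom whose bonds change: on the left-hand side the group stands beside O3-C7, and on the right-hand side it stands on one end of the C7-C8 double bond.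

Two reaction energies within 1.0 kcal/mol of each other are too close to call; otherwise the more negative one is named as the lower; right-hand side less left-hand side, taken between the reactant and the product, each at its lowest located minimum: that is either member's reaction energy; what is compared throughout is the electronic reaction energy at B3LYP-D3(BJ)/def2-SVP; in the solvent model no structure is relaxed again: reactants and products stand as optimised in the gas phase. In the gas phase the reaction energy of the carbamoyl member is -24.4 kcal/mol and that of the hydroxymethyl member -20.6 kcal/mol; the two differ by 3.8 kcal/mol, with the carbamoyl member the lower. The reaction energies in a conductor-like polarizable continuum model of acetonitrile are -26.3 kcal/mol (the carbamoyl member) and -22.4 kcal/mol (the hydroxymethyl member): a difference of 3.9 kcal/mol, and the carbamoyl member lies lower. The difference, the hydroxymethyl member's reaction energy less the carbamoyl member's, is itself a reaction energy: that of a formal exchange, the hydroxymethyl member's reaction run forwards and the carbamoyl member's run backwards. Between the gas phase and the conductor-like model of acetonitrile the shifts in reaction energy are -1.9 kcal/mol for the carbamoyl member, -1.8 kcal/mol for the hydroxymethyl member: the difference goes from +3.8 kcal/mol to +3.9 kcal/mol, a change of 0.1 kcal/mol. In this class, where 1,477 pairs of 1,515 reactions are counted, a pair's difference changes by a median of 0.5 kcal/mol, against 1.1 kcal/mol for a reaction energy alone, both as sizes; in eight pairs out of ten the change is 1.1 kcal/mol or less; ranking is possible in the gas phase for 1,083 pairs: in the conductor-like model of acetonitrile the ranking comes out the same in 952, opposite in none, too close to call in 131; this pair was itself counted. Given a further pair from this class, no correction is applied: the difference in the gas phase is taken over in the conductor-like model of acetonitrile, and eight times out of ten that misses by 1.1 kcal/mol or less; the ranking is kept in 952 of 1,083 ranked pairs; the 0.5 kcal/mol of a difference compares with 1.1 kcal/mol for a reaction energy on its own: at least double; whether the continuum model is right in itself, these counts do not say. Held against that rule, this pair's difference changes by 0.1 kcal/mol, within the rule's 1.1 kcal/mol; the carbamoyl member stays the lower member, in the gas phase and in the conductor-like model of acetonitrile.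

How often such an estimate holds was counted on some computed cases of the class; for further cases it may hold less often.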